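`[CH2:7]1[CH2:1][N:4]([CH2:3][CH2:8][N:2]1[C@H:6](c1ccccc1)COCc1cc(cc(C(F)(F)F)c1)C(F)(F)F)[CH2:5]C#N`

Begin with the groups that sit next to the moving part. On N2 you find the benzylic carbon C6, which bears a phenyl ring and an ether arm ending in a benzene ring with trifluoromethyl groups, and on N4 you find the cyanomethyl group, whose carbon attached to the ring nitrogen is C5. Here is the whole molecule:

`[CH2:7]1[CH2:1][N:4]([CH2:3][CH2:8][N:2]1[C@H:6](c1ccccc1)COCc1cc(cc(C(F)(F)F)c1)C(F)(F)F)[CH2:5]C#N`

The moving part is the ring C1-C7-N2-C8-C3-N4, with N2 and N4 at opposite corners. What happens to this ring? No bond forms or breaks: this is a piperazine ring passing out of its chair. You will read a forecast made from the drawing alone, and then the calculation set against it. A neural network potential named OrbMol v2 produced the coordinates and energies.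

The forecaster saw only the drawing and the motion, and reasoned that leaving the chair meant passing through a region where several ring torsions came close to eclipsing. It judged that the ring nitrogens, which carry no hydrogen and flatten easily, could soften that eclipsing, and it placed the barrier a little below that of the all-carbon ring or about equal to it. The benzylic C6 seemed the main steric factor, able to stay pseudo-equatorial while its phenyl and ether arms brushed the hydrogens on C7 and C8, at a little cost that rotation about the bond between N2 and C6 could mostly relieve. The cyanomethyl group on N4 looked cheap, and its electron-withdrawing nitrile seemed likely to ease the lone-pair repulsion across the ring in the boat-like form. The forecaster thought the twist-boat kept some torsional strain and therefore sat clearly above the chair, with dispersion contact between the aromatic rings and the ring face recovering a little in the gas phase. On these grounds it committed to one figure for the barrier and another for the end of the path.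

Where does the path begin? The chair is the one in which C6 on N2 is equatorial and C5 on N4 is equatorial. And where does it lead? The two minima are a chair and a twist-boat. What do the nitrogens do along the way? The sum of the three bond angles at N2 goes from about 330° in the chair to 333° at the top and to about 340° in the twist-boat. In the chair the total of the bond angles around N4 is about 335°, at the top 346°, in the twist-boat about 345°.

Values are gas-phase electronic energy, counted from the first minimum, if nothing else is said. The climb from the chair demands a barrier of 12.1 kcal/mol in electronic energy. The path was traced from one initial conformer. The same step carries a free energy barrier of 12.3 kcal/mol at 298 K (Grimme's treatment of low modes). How far up does the ring end? The second minimum sits 7.1 kcal/mol above the first in electronic energy. In free energy at 298 K the end lies at 7.7 kcal/mol against the start. The twist-boat, in turn, faces a barrier of 5.0 kcal/mol in electronic energy for the way back. The potential imitates ωB97M-V in def2-TZVPD.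

How did the forecast fare? The guess for the barrier in electronic energy, 10.0 kcal/mol, proved 2.1 kcal/mol too low. On the end minus the start in electronic energy the forecaster gave 5.8 kcal/mol, which is 1.3 kcal/mol too low. Now keep the extent of this path in view. This is the first leg of a ring inversion; the way on to the other chair was not computed.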